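Let us begin with what the forecaster could see, and what it could not. It had the structures, the bonds that change, the level and the medium, and it had no number from the calculation. Put yourself in its place, because you are about to reason from the same view. Here is the step it was handed: `C[S-:7].CC(C)[S:5][S:3]C>>C[S:7][S:3]C.CC(C)[S-:5]`. The step drawn here, read from left to right, is a thiol-disulfide exchange, in which a thiolate attacks one sulfur of a disulfide and the other sulfur leaves as a thiolate. This calculation treats one thiolate anion and one disulfide in a continuum model of the solvent, with no explicit solvent molecule and with no thiol or added base. Partner A is `C[S-:7]`, which bears S7, and partner B is `C[S:3][S:5]C(C)C`, which bears S3 and S5.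

What can you read straight off the drawing? S7 carries a methyl group and the negative charge. S3 carries a methyl group, S5 carries an isopropyl group, and S3 and S5 are bonded to each other. S7-S3 forms and S3-S5 breaks.

So how did the forecaster get from there to a transition state? The forecaster pictured one single step with S7 and S5 on opposite sides of S3. The forecaster reasoned that the isopropyl group is a somewhat better electron donor than the methyl group. It reasoned that the departing isopropyl thiolate would therefore be a slightly poorer leaving group than the attacking methyl thiolate. The exchange should be close to thermoneutral and should run very slightly uphill. Such a step should have a central transition state, with the forming S7-S3 bond a bit shorter than the breaking S3-S5 bond. The forecaster reasoned from a normal disulfide bond stretched at the transition state to reach both lengths. And the barrier? The forecaster expected the solvent to favour the localized thiolate charge of the complex over the spread-out charge of the transition state; it reasoned that this would raise the barrier somewhat.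

Now open the calculation, and take the geometry before anything else. Start with the bond that must break. The optimised structures take you from an S3-S5 distance of 2.09 Å at the reactant end of the path to an S3-S5 distance of 2.58 Å at the transition state. The forecast of 2.48 Å for S3-S5 came out 0.10 Å too short, which counts as a hit. Turn next to the new bond. Here the optimised structures offer an S7-S3 distance of 2.10 Å at the product end of the path and an S7-S3 distance of 2.44 Å at the transition state. The forecast of 2.40 Å for S7-S3 came out 0.04 Å too short, which counts as a hit.

What motion carries the structure across the top of the path? The transition state has a single imaginary frequency of 145i cm-1. S7-S3 makes up 46% of the stretching of the two forming and breaking bonds in the imaginary mode, and S3-S5 makes up 54% of the stretching of the two forming and breaking bonds in the imaginary mode.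

Now for the electrons. By bond order is meant the Wiberg bond order in the IAO basis, by charge the IAO charge, at B3LYP-D3(BJ)/ma-def2-SVP (with p functions on hydrogen). How far have the two bonds come? You can read off a bond order of 0.55 for S7-S3 at the transition state and a bond order of 0.43 for S3-S5. S7-S3 stands at 55% of its change in bond order, and S3-S5 stands at 57% of its change in bond order. On average the two forming and breaking bonds stand at 56% of their change in bond order, and the structure has a synchronicity of 0.98 at the transition state. The blind forecast that the transition state would be central holds: this is a central transition state.

Where does the charge travel meanwhile? For the attacking sulfur you have S7 with a charge of -0.89 e at the reactant end of the path and S7 with a charge of -0.38 e at the transition state. For the central sulfur you have S3 with a charge of 0.00 e at the reactant end of the path and S3 with a charge of -0.02 e at the transition state. For the leaving sulfur you have S5 with a charge of -0.05 e at the reactant end of the path and S5 with a charge of -0.51 e at the transition state. Partner A has given up 0.58 e of charge at the transition state, and partner B has taken up 0.58 e of charge at the transition state.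

That leaves the energies, and you need their convention first: energies are given in electronic energy at ωB97M-V/def2-TZVP//B3LYP-D3(BJ)/ma-def2-SVP (with p functions on hydrogen) in a conductor-like polarizable continuum model of water, unless something else is named, and a barrier is counted from the complex of the two partners; the geometries were optimised in that medium too. Which pair of frontier orbitals faces the smaller gap? The gap from the HOMO of partner B to the LUMO of partner A at B3LYP-D3(BJ)/ma-def2-SVP (with p functions on hydrogen), 7.2 eV, is larger than the gap from the HOMO of partner A to the LUMO of partner B at B3LYP-D3(BJ)/ma-def2-SVP (with p functions on hydrogen), 4.1 eV. What does it cost to bend each partner into shape? The electronic distortion energy of partner B at B3LYP-D3(BJ)/ma-def2-SVP (with p functions on hydrogen) in a conductor-like polarizable continuum model of water, 21.1 kcal/mol, is larger than that of partner A, 0.3 kcal/mol. The 0.3 kcal/mol of electronic energy to distort partner A, the 21.1 kcal/mol of electronic energy to distort partner B and the electronic interaction energy of -17.6 kcal/mol between them add up to the barrier of 3.8 kcal/mol in electronic energy above the separated molecules at B3LYP-D3(BJ)/ma-def2-SVP (with p functions on hydrogen) in a conductor-like polarizable continuum model of water.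

Compare the two ends of the step next. Between them stands a 0.2 kcal/mol reaction energy in electronic energy between the minima at the two ends of the path at ωB97M-V/def2-TZVP//B3LYP-D3(BJ)/ma-def2-SVP (with p functions on hydrogen) in a conductor-like polarizable continuum model of water. And how high is the climb from the complex? The step has a barrier in electronic energy above the complex of the two partners at ωB97M-V/def2-TZVP//B3LYP-D3(BJ)/ma-def2-SVP (with p functions on hydrogen) in a conductor-like polarizable continuum model of water that comes to 13.4 kcal/mol. The blind forecast of 12.0 kcal/mol for the barrier in electronic energy above the complex of the two partners at ωB97M-V/def2-TZVP//B3LYP-D3(BJ)/ma-def2-SVP (with p functions on hydrogen) in a conductor-like polarizable continuum model of water came out 1.4 kcal/mol too low, which counts as a hit.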